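`CO/[CH:2]=[CH:4]/[CH:1]=[CH2:3].C[C:8](C1CC1)=[S:6]`

I start with the drawing. C2 carries the methoxy group. C3 is a bare methylene end. C8 carries a methyl group and a cyclopropyl group, and it is doubly bonded to S6. The reaction as drawn: `CO/[CH:2]=[CH:4]/[CH:1]=[CH2:3].C[C:8](C1CC1)=[S:6]>>CO[C@@H:2]1[CH:4]=[CH:1][CH2:3][C@@:8](C)(C2CC2)[S:6]1`.

The step drawn here, read from left to right, is a hetero-Diels-Alder reaction of a diene with a thiocarbonyl compound.

I read the two sides against each other. Two bonds form: C3-C8 and C2-S6. C8-S6 drops to a single bond. C3-C1 and C4-C2 each drop to a single bond as well, and C1-C4 rises to a double bond. The product holds a ring of six atoms, and the methoxy group and S6 both sit on C2.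

Now the calculation. The saddle point is exo, and the reacting atoms there form a ring of six atoms. It and the minima on both sides were optimised at B3LYP-D3(BJ)/def2-SVP. Every other level is a single point on those geometries. I have three questions. How high is the barrier at each level? What reaction energy does each level give? How far does each barrier lie from the one at the geometry's own level?

I fix my convention: unless something else is named, barriers are counted from the separated molecules and given in electronic energy, in the gas phase, at B3LYP-D3(BJ)/def2-SVP. My reference for this step is a barrier of 7.1 kcal/mol in electronic energy above the separated molecules at B3LYP-D3(BJ)/def2-SVP in the gas phase.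

I take the other levels in turn, and I keep that order. The next single point brings a barrier of 5.7 kcal/mol in electronic energy above the separated molecules at PBE0-D3(BJ)/def2-SVP//B3LYP-D3(BJ)/def2-SVP in the gas phase. Then I reach a barrier of 10.1 kcal/mol in electronic energy above the separated molecules at M06-2X/6-31G(d)//B3LYP-D3(BJ)/def2-SVP in the gas phase. The last one brings a barrier of 13.5 kcal/mol in electronic energy above the separated molecules at ωB97M-V/def2-TZVP//B3LYP-D3(BJ)/def2-SVP in the gas phase.

Now the reaction energies. I begin with the reference again and write down a reaction energy of -29.0 kcal/mol in electronic energy between the separate, relaxed molecules of the two sides at B3LYP-D3(BJ)/def2-SVP in the gas phase. The same sequence continues with a reaction energy of -37.6 kcal/mol in electronic energy between the separate, relaxed molecules of the two sides at PBE0-D3(BJ)/def2-SVP//B3LYP-D3(BJ)/def2-SVP in the gas phase. Then I note a reaction energy of -33.5 kcal/mol in electronic energy between the separate, relaxed molecules of the two sides at M06-2X/6-31G(d)//B3LYP-D3(BJ)/def2-SVP in the gas phase. I close the list with a reaction energy of -32.1 kcal/mol in electronic energy between the separate, relaxed molecules of the two sides at ωB97M-V/def2-TZVP//B3LYP-D3(BJ)/def2-SVP in the gas phase.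

Back to the barrier, and now I want each shift against the reference. I begin with the level that keeps the basis set of the geometry: from B3LYP-D3(BJ)/def2-SVP to PBE0-D3(BJ)/def2-SVP//B3LYP-D3(BJ)/def2-SVP the barrier, counted from the separated molecules, falls by 1.4 kcal/mol; both barriers are in electronic energy in the gas phase. Next, from B3LYP-D3(BJ)/def2-SVP to M06-2X/6-31G(d)//B3LYP-D3(BJ)/def2-SVP the barrier, counted from the separated molecules, rises by 3.0 kcal/mol; both barriers are in electronic energy in the gas phase. Finally, from B3LYP-D3(BJ)/def2-SVP to ωB97M-V/def2-TZVP//B3LYP-D3(BJ)/def2-SVP the barrier, counted from the separated molecules, rises by 6.4 kcal/mol; both barriers are in electronic energy in the gas phase.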